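What does the step `CC(C)[C-:5]([N+:9]#[C:2]C)[CH:6]=[C:8](C)[CH3:3]>>CC(C)[C:5](/[N:9]=[CH:2]/C)=[CH:6]/[C:8](C)=[CH2:3]` change, what barrier does the calculation give for it, and what does that barrier say for a next step of its class?

H3-C2 has to form and H3-C3 has to break.

The step drawn here, read from left to right, is a [1,6] shift of hydrogen from a methyl group, cis to the dipole on the far carbon of the vinyl group, to the nitrile carbon of a C-vinyl nitrile ylide, giving a 2-azatriene.

The reactant carries a formal negative charge on C5 and a formal positive charge on N9, the atom that joins C5 to C2 and is triply bonded to C2. Besides N9, C5 bears an isopropyl group and the vinyl carbon C6. C2 bears a methyl group and no hydrogen. C6 bears one hydrogen and is double bonded to C8, and C8 carries two methyl groups, one of which is C3 with H3 on it.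

The product has no formal charges. C2 now bears the former H3 and its methyl group and is double bonded to N9, and C3 is a methylene end. C3-C8 rises to a double bond, C8-C6 drops to a single bond, and C6-C5 rises to a double bond.

Both barriers are electronic energies in the gas phase, counted from the reactant at its lowest located minimum, on geometries from B3LYP-D3(BJ)/def2-SVP.

The barrier of this step: 15.4 kcal/mol at M06-2X/def2-TZVP; 14.7 kcal/mol at ωB97M-V/def2-TZVP; the move, -0.7 kcal/mol.

In its class, 166 steps computed alike, the same change comes to -1.0 kcal/mol in the median and to between -1.5 kcal/mol and -0.7 kcal/mol in eight of ten: this step lies at the upper edge of that span.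

Take what M06-2X/def2-TZVP gives for the barrier of a next step computed alike, add the class's median, and the result estimates the ωB97M-V/def2-TZVP barrier within an allowance of 0.5 kcal/mol: among the steps counted the allowance covered eight of ten or more.

With nothing added this step's barriers at M06-2X/def2-TZVP and at ωB97M-V/def2-TZVP lie 0.7 kcal/mol apart; after the median is added the sum, 14.4 kcal/mol, stands 0.3 kcal/mol away, within the allowance.

This step is itself among the 166 steps counted.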